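I start with what is drawn. The reactant is `OC(O)[C:5](=[O:8])[O:1][CH:3]=[CH2:4]`. C5 is an ester carbon. It carries the carbonyl oxygen O8, the ester oxygen O1, and a carbon that bears two hydroxyl groups. O1 is bonded to C3, one end of a vinyl group. C4 is the other end, and H4 sits on it. The products are the acid `O=C(O)C(O)O` and the alkyne `C#C`.

Now I list the bonds. O8-H4 forms. C4-H4 breaks. C3-O1 breaks. C3-C4 rises to a triple bond. C5-O1 rises to a double bond. C5-O8 drops to a single bond. I count the reacting atoms round: O8, C5, O1, C3, C4, H4. That is a ring of six atoms at the transition state.

What would one expect from this alone? The forecaster reasoned that the two oxygens next to C5 pull electrons away, so that the acid fragment should leave readily. It reasoned that H4 sits in a strong bond on a vinylic carbon. It thought that C3 and C4 would have to straighten toward an alkyne inside the ring. The forecaster concluded that the barrier should be costlier than for an ordinary alkyl ester. On the sequence, the forecaster argued that C3-O1 would stretch before O8-H4 changes, since charge should build up before H4 could move. It pictured a transition state that would sit midway between the two ends. It expected a single passage with no intermediate.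

Now I follow the path. I need conventions before any number: energies are given in electronic energy at B3LYP-D3(BJ)/def2-SVP in the gas phase, unless something else is named, and a barrier is counted from the minimum at the reactant end of the path. Also, by bond order is meant the Wiberg bond order in the IAO basis.

I look at the start of the stretch, at where H4 stands between C4 and O8 and at the link from C3 to O1. There, 3% into the stretch of the path in which the bonds change, the electronic energy at B3LYP-D3(BJ)/def2-SVP in the gas phase stands at 13.7 kcal/mol above the minimum at the reactant end of the path; O8-H4 is 1.86 Å long (bond order 0.03), C4-H4 is 1.08 Å long (0.90), C3-O1 is 1.56 Å long (0.89).

Next I want a point near the top, with the same three bonds in view. I find that 48% into that stretch the energy stands at 55.3 kcal/mol; O8-H4 is 1.25 Å long (bond order 0.37), C4-H4 is 1.36 Å long (0.48), C3-O1 is 1.93 Å long (0.46).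

How high is the top itself? The calculation gives a 56.9 kcal/mol barrier in electronic energy above the minimum at the reactant end of the path at B3LYP-D3(BJ)/def2-SVP in the gas phase. Beside it stands a 57.4 kcal/mol barrier in electronic energy above the minimum at the reactant end of the path at ωB97M-V/def2-TZVP//B3LYP-D3(BJ)/def2-SVP in the gas phase. For the height, the blind forecast of 63.0 kcal/mol for the barrier in electronic energy above the minimum at the reactant end of the path at B3LYP-D3(BJ)/def2-SVP in the gas phase lies 6.1 kcal/mol over the calculated value.

Where on the stretch is the saddle point? I note that the transition state lies at 54% of the stretch of the path in which the bonds change. As to its position, the blind forecast that the transition state would be central does not hold: judged by how far the bond changes have come, the transition state is late.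

Which of the bonds moves when? I take them one by one. C3-O1 reaches half of its change at 47% of the stretch of the path in which the bonds change. C4-H4 reaches half of its change at 48% of that stretch. O8-H4 reaches half of its change at 49% of that stretch. Turning to the sequence: the blind forecast that C3-O1 would change before O8-H4 along the path stays open: the calculation does not settle it.

What remains is the shape of the path. The forecast that the path would run in one stage holds: along the path the bonds change in one stage.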